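Which bonds have to be made and which are lost in `Clc1ccc([C:8]#[N+:6][S-:9])cc1.C[C:2]#[CH:4]>>C[c:2]1[c:8](-c2ccc(Cl)cc2)[n:6][s:9][cH:4]1`?

Two bonds have to be made, C8-C2 and S9-C4. The step drawn here, read from left to right, is a 1,3-dipolar cycloaddition of a nitrile sulfide to an alkyne.

On the left stands the nitrile sulfide, a chain of three atoms: C8 is triply bonded to N6, and N6 is singly bonded to S9. N6 carries a formal positive charge and S9 a formal negative charge. C8 also carries a phenyl ring, with a chlorine para to C8. Its partner is propyne, whose triple bond C2-C4 has a methyl group on C2 and a hydrogen on C4.

On the right stands one neutral molecule, an isothiazole, whose five-membered ring runs C2, C8, N6, S9, C4 and back to C2. The new bonds join the aryl-bearing C8 to the methyl-bearing C2, and S9 to the hydrogen-bearing C4. Neither drawing shows a bond cut outright. In the ring as drawn with alternating bonds, C8-N6 drops to a double bond, and C2-C4 drops to a double bond as well. The formal charges on N6 and S9 are gone from the right side.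

Reaction energies are differences between the separate, relaxed molecules of the two sides; the comparison is of electronic energies in the gas phase; one set of geometries, optimised at B3LYP-D3(BJ)/def2-SVP, serves both levels. For this step the calculation gives a reaction energy of -77.2 kcal/mol at B3LYP-D3(BJ)/def2-SVP and of -84.4 kcal/mol at ωB97M-V/def2-TZVP, a shift of -7.2 kcal/mol. In this class, with 396 steps counted, the shift has a median of -6.5 kcal/mol, eight of ten from -8.3 kcal/mol to -4.7 kcal/mol; this step, one of those counted, lies inside that span. Given a further step of the class, the reaction energy at ωB97M-V/def2-TZVP is estimated as the one at B3LYP-D3(BJ)/def2-SVP less 6.5 kcal/mol, usually to within 1.8 kcal/mol (how far that span reaches from its median); such a margin covers the move from one level to the other and says nothing of the error left at the second. On this step: -77.2 kcal/mol less 6.5 kcal/mol gives -83.7 kcal/mol; the calculation at ωB97M-V/def2-TZVP has -84.4 kcal/mol, a gap of 0.7 kcal/mol, inside the margin.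

How often such an estimate holds was counted on some computed cases of the class; for further cases it may hold less often.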